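I see several numbers quoted for the barrier of one step: which of them is the barrier?

Take the reaction as drawn, `C=CC[N:1]=[N+:7]=[N-:8].COCC[C:2]#[CH:5]>>C=CC[n:1]1[n:7][n:8][c:2](CCOC)[cH:5]1`: the bonds to be made are N1-C5 and N8-C2, and nothing has to break outright. C5-C2 and N7-N8 remain as bonds inside the new ring. The product holds a five-membered ring of three nitrogens and two carbons. As drawn, from left to right, this step is a 1,3-dipolar cycloaddition of an azide to an alkyne.

Three questions are open. How high is the one saddle point between these two molecules? What happens to that height when the kind of energy changes? And what happens on the same structures when the level changes?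

Keep one convention in mind from here on: read every energy as electronic energy at ωB97M-V/def2-TZVP on geometries from B3LYP-D3(BJ)/def2-SVP in the gas phase unless the sentence names something else, and every barrier as measured from the separated molecules. On that footing the saddle point stands at a barrier of 20.8 kcal/mol at ωB97M-V/def2-TZVP//B3LYP-D3(BJ)/def2-SVP in the gas phase, in electronic energy, above the separated molecules.

Put in the zero point, and the step shows a barrier of 21.8 kcal/mol at ωB97M-V/def2-TZVP//B3LYP-D3(BJ)/def2-SVP in the gas phase, in electronic energy with zero-point energy, above the separated molecules. For comparison, at B3LYP-D3(BJ)/def2-SVP in the gas phase, electronic energy with zero-point energy in place of electronic energy moves the barrier, counted from the separated molecules, by 1.0 kcal/mol, which counts as about the same.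

The enthalpy of activation is the enthalpy of the transition state minus the enthalpy of the separated molecules. In those terms the step has a barrier of 21.3 kcal/mol at ωB97M-V/def2-TZVP//B3LYP-D3(BJ)/def2-SVP in the gas phase, in enthalpy, above the separated molecules. Alongside it, at B3LYP-D3(BJ)/def2-SVP in the gas phase, enthalpy in place of electronic energy moves the barrier, counted from the separated molecules, by 0.5 kcal/mol, which counts as about the same.

Free energy is the next kind, and here the step has a barrier of 34.0 kcal/mol at ωB97M-V/def2-TZVP//B3LYP-D3(BJ)/def2-SVP in the gas phase, in free energy (harmonic, 1 atm), above the separated molecules. Beside that figure, at B3LYP-D3(BJ)/def2-SVP in the gas phase, free energy (harmonic, 1 atm) in place of electronic energy raises the barrier, counted from the separated molecules, by 13.2 kcal/mol.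

Now change the treatment of the low modes, and the same saddle point stands at a barrier of 35.1 kcal/mol at ωB97M-V/def2-TZVP//B3LYP-D3(BJ)/def2-SVP in the gas phase, in free energy (low modes after Grimme, 1 atm), above the separated molecules. Again for comparison, at B3LYP-D3(BJ)/def2-SVP in the gas phase, free energy (low modes after Grimme, 1 atm) in place of electronic energy raises the barrier, counted from the separated molecules, by 14.3 kcal/mol.

Change the standard state and keep the harmonic modes, and the calculation places it at a barrier of 32.1 kcal/mol at ωB97M-V/def2-TZVP//B3LYP-D3(BJ)/def2-SVP in the gas phase, in free energy (harmonic, 1 M), above the separated molecules. Alongside it, at B3LYP-D3(BJ)/def2-SVP in the gas phase, free energy (harmonic, 1 M) in place of electronic energy raises the barrier, counted from the separated molecules, by 11.3 kcal/mol.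

With both changes in place, the saddle point stands at a barrier of 33.2 kcal/mol at ωB97M-V/def2-TZVP//B3LYP-D3(BJ)/def2-SVP in the gas phase, in free energy (low modes after Grimme, 1 M), above the separated molecules. Beside that figure, at B3LYP-D3(BJ)/def2-SVP in the gas phase, free energy (low modes after Grimme, 1 M) in place of electronic energy raises the barrier, counted from the separated molecules, by 12.4 kcal/mol.

Now return to electronic energy, hold the geometries and change the level: level after level on the same structures (the saddle point and the minima on both sides, from B3LYP-D3(BJ)/def2-SVP), the barrier in electronic energy above the separated molecules in the gas phase reads 14.5 kcal/mol at B3LYP-D3(BJ)/def2-SVP, 20.6 kcal/mol at B3LYP/6-31G(d), 18.9 kcal/mol at B3LYP-D3(BJ)/def2-TZVP, 22.9 kcal/mol at ωB97X-D/def2-TZVP and 20.8 kcal/mol at ωB97M-V/def2-TZVP. Each of these levels can be set against the level of the geometries. With B3LYP-D3(BJ)/def2-SVP as the reference, B3LYP/6-31G(d)//B3LYP-D3(BJ)/def2-SVP gives a barrier, counted from the separated molecules, that is 6.1 kcal/mol higher, in electronic energy in the gas phase. Next, with B3LYP-D3(BJ)/def2-SVP as the reference, B3LYP-D3(BJ)/def2-TZVP//B3LYP-D3(BJ)/def2-SVP gives a barrier, counted from the separated molecules, that is 4.4 kcal/mol higher, in electronic energy in the gas phase. Then, with B3LYP-D3(BJ)/def2-SVP as the reference, ωB97X-D/def2-TZVP//B3LYP-D3(BJ)/def2-SVP gives a barrier, counted from the separated molecules, that is 8.4 kcal/mol higher, in electronic energy in the gas phase.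

Last comes the place where the step leads. The step shows a -69.3 kcal/mol reaction energy at B3LYP-D3(BJ)/def2-SVP in the gas phase, in electronic energy, between the minima at the two ends of the path. The same step has a -71.0 kcal/mol reaction energy at ωB97M-V/def2-TZVP//B3LYP-D3(BJ)/def2-SVP in the gas phase, in electronic energy, between the minima at the two ends of the path.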